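What can be read off the drawings before any energy is asked for? In the ketene `C[C:4](F)=[C:9]=O`, C4 carries a methyl group and a fluorine, and C9 carries the oxygen. In `[CH:2]1=[CH:7]C1`, C7 and C2 are the two doubly bonded carbons of a three-membered ring, joined through one methylene carbon. In the product `C[C@@:4]1(F)[C:9](=O)[C@H:7]2C[C@H:2]21` a four-membered ketone ring shares an edge with the three-membered ring. C4-C2 forms and C9-C7 forms. C4-C9 drops to a single bond, and C7-C2 drops to a single bond.

What would one expect from that alone? The forecaster reasoned that the fluorine should make C9 keener to accept electrons and that this should ease the climb. It thought the methyl group would cost something at C4, but it judged that cost to be slight. The forecaster argued that the ring double bond should be unusually reactive, so the climb was expected to be easier than with an ordinary alkene. For the energy released, the forecaster reasoned that two pi bonds would become two sigma bonds. It thought the opening of the ring double bond would add to the release, and it assumed that the fused skeleton would take part of it back.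

Before any value means something, its convention has to be known: the level is ωB97M-V/def2-TZVP//B3LYP-D3(BJ)/def2-SVP in the gas phase and the energies are given in electronic energy, unless something else is named; a barrier is counted from the separated molecules. How high is the saddle point on those terms? The computed answer is a barrier of 7.2 kcal/mol in electronic energy above the separated molecules at ωB97M-V/def2-TZVP//B3LYP-D3(BJ)/def2-SVP in the gas phase. On the climb, the blind forecast of 13.0 kcal/mol for the barrier in electronic energy above the separated molecules at ωB97M-V/def2-TZVP//B3LYP-D3(BJ)/def2-SVP in the gas phase came out 5.8 kcal/mol too high. The whole step ends with a reaction energy of -69.0 kcal/mol in electronic energy between the separate, relaxed molecules of the two sides at ωB97M-V/def2-TZVP//B3LYP-D3(BJ)/def2-SVP in the gas phase. The blind forecast of -52.0 kcal/mol for the reaction energy in electronic energy between the separate, relaxed molecules of the two sides at ωB97M-V/def2-TZVP//B3LYP-D3(BJ)/def2-SVP in the gas phase came out 17.0 kcal/mol too high.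

From where else can the same saddle point be counted? The two partners form a complex on their way, and from there the calculation has a barrier of 9.5 kcal/mol in electronic energy above the complex of the two partners at ωB97M-V/def2-TZVP//B3LYP-D3(BJ)/def2-SVP in the gas phase. How far apart do the two zeros lie at the level of the geometries? There, counted from the complex of the two partners the barrier in electronic energy at B3LYP-D3(BJ)/def2-SVP in the gas phase is 4.7 kcal/mol higher than counted from the separated molecules. One caution: in a basis of this size each partner borrows the other's basis functions once the two are close, which lowers the complex and the transition state by a few kcal/mol against the separated molecules (basis-set superposition).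

What do other levels make of the same geometries? Side by side, keeping the structures of the saddle point and of the minima on both sides as B3LYP-D3(BJ)/def2-SVP gave them, the barrier in electronic energy above the separated molecules in the gas phase is 2.1 kcal/mol at B3LYP-D3(BJ)/def2-SVP, 1.0 kcal/mol at B3LYP-D3(BJ)/6-31G(d), 5.4 kcal/mol at M06-2X/6-311+G(d,p), 3.5 kcal/mol at M06-2X/6-31G(d) and 7.2 kcal/mol at ωB97M-V/def2-TZVP. Each shift can be stated against the geometry's own level. For one, set against B3LYP-D3(BJ)/def2-SVP, B3LYP-D3(BJ)/6-31G(d)//B3LYP-D3(BJ)/def2-SVP lowers the barrier, counted from the separated molecules, by 1.1 kcal/mol, both in electronic energy in the gas phase. With the other functional in its compact basis, set against B3LYP-D3(BJ)/def2-SVP, M06-2X/6-31G(d)//B3LYP-D3(BJ)/def2-SVP raises the barrier, counted from the separated molecules, by 1.5 kcal/mol, both in electronic energy in the gas phase. In its extended basis, set against B3LYP-D3(BJ)/def2-SVP, M06-2X/6-311+G(d,p)//B3LYP-D3(BJ)/def2-SVP raises the barrier, counted from the separated molecules, by 3.4 kcal/mol, both in electronic energy in the gas phase.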